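To the forecaster, the reactant `C/[C-:1]=[N+:2](\C)[C:9]#N` looked above all like a pair of formal charges waiting to cancel. As drawn, C1 carries the negative charge, N2 the positive one, and the cyano carbon C9 is attached to N2. In the product `C/[C:1]([C:9]#N)=[N:2]\C` the cyano group sits on C1 and neither atom bears a formal charge. The change asked of the molecule is a shift of one group between neighbouring atoms: C1-C9 forms and N2-C9 breaks, and the three reacting atoms make up a ring of three at the transition state.

The forecaster reasoned that the collapse of the separated charges into a neutral imine should release a great deal of energy. It reasoned further that the carbanion at C1 would act as a strong nucleophile toward the adjacent cyano carbon. The forecaster pictured the saddle point as an intramolecular addition of C1 to C9, in which the triple bond of the cyano group could take up electron density while the bond to N2 was only partly given up. The forecaster concluded that the barrier should be easy to cross. The forecaster also argued that the transition state should come early on the path, that the bond to N2 would be only moderately stretched there, and that the new bond to C1 would still be long.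

The geometry of the saddle point is the natural place to begin the comparison. At the start of the path the optimised structure has N2-C9 measuring 1.37 Å at the reactant end of the path, and the saddle point shows N2-C9 measuring 1.43 Å at the transition state. On this breaking bond, the forecast of 1.75 Å for N2-C9 was 0.32 Å too long. The new bond is next: the saddle point has C1-C9 measuring 1.67 Å, to be set beside C1-C9 measuring 1.46 Å at the product end of the path. The blind forecast of 2.05 Å for C1-C9 at the transition state was 0.38 Å too long.

Lengths alone do not say how far each bond has changed, and for that the bond orders are consulted; by bond order is meant the Wiberg bond order in the IAO basis, by charge the IAO charge, at B3LYP-D3(BJ)/def2-SVP. The calculation finds a C1-C9 bond order of 0.58 at the transition state and an N2-C9 bond order of 0.87. Expressed as progress, C1-C9 has covered 55% of the way to its product bond order, while N2-C9 has covered 21% of the way to its product bond order. The sequence is stated in the same terms: along the path C1-C9 changes before N2-C9, and the path has a single stage. For the pair of bonds as a whole, the two forming and breaking bonds have made 38% of their change in bond order on average at the transition state. As to the position of the saddle point on the path, the blind forecast that the transition state would be early holds: this is an early transition state.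

The energies remain, and a convention is needed for them: unless something else is named, an energy here is an electronic energy at ωB97M-V/def2-TZVP on geometries from B3LYP-D3(BJ)/def2-SVP in the gas phase, and a barrier is counted from the minimum at the reactant end of the path. The end points of the path are separated by a -48.2 kcal/mol reaction energy in electronic energy between the minima at the two ends of the path at ωB97M-V/def2-TZVP//B3LYP-D3(BJ)/def2-SVP in the gas phase. For the height of the saddle point three functionals are available on the same geometries: the barrier in electronic energy above the minimum at the reactant end of the path in the gas phase, always with the saddle point and the minima on both sides as optimised at B3LYP-D3(BJ)/def2-SVP, comes to 31.1 kcal/mol at B3LYP-D3(BJ)/def2-SVP, 33.6 kcal/mol at M06-2X/def2-TZVP and 34.8 kcal/mol at ωB97M-V/def2-TZVP. Against the last of these values, the blind forecast of 18.0 kcal/mol for the barrier in electronic energy above the minimum at the reactant end of the path at ωB97M-V/def2-TZVP//B3LYP-D3(BJ)/def2-SVP in the gas phase was 16.8 kcal/mol too low.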